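`CC[S+:6]([CH2:4][CH3:5])[CH-:7]c1cc(F)cc(F)c1`

Sulfur S6 carries a formal positive charge and bears two ethyl groups and C7. C7, next to it, carries a formal negative charge and bears one hydrogen and a phenyl ring with fluorine at both meta positions. One of the ethyl groups holds the other reacting atoms: C4 is its methylene carbon, attached to S6, and C5 is its methyl carbon, which bears H5. The reaction as drawn is `CC[S+:6]([CH2:4][CH3:5])[CH-:7]c1cc(F)cc(F)c1>>[CH2:5]=[CH2:4].CC[S:6][CH2:7]c1cc(F)cc(F)c1`.

As drawn, from left to right, this step is an alpha',beta elimination of a free sulfonium ylide over five centres, the ylide carbon taking the beta hydrogen, giving an alkene and a sulfide.

How many molecules take part? One molecule, neutral overall, stands on the left, and two neutral molecules stand on the right.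

Which bonds change? The H5-C5 bond breaks and the H5-C7 bond forms. The C4-S6 bond breaks as well.

What is new in the products? C5-C4 rises to a double bond, giving ethylene with two methylene ends. S6, formally neutral, now bears the other ethyl group and C7. C7, formally neutral, bears H5 beside its original hydrogen and the ring.

In the steps of this class one molecule passes through the saddle point; either barrier is a height above the reactant at its lowest located minimum; energies, harmonic frequencies and geometries are from B3LYP-D3(BJ)/def2-SVP, gas phase.

The zero-point energy is the vibrational energy left at absolute zero; the saddle point's share less the starting point's is added to the electronic barrier.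

The electronic barrier of this step, 14.7 kcal/mol, becomes 12.2 kcal/mol with zero-point energy: the correction amounts to -2.5 kcal/mol.

62 of this class's steps give a median correction of -2.2 kcal/mol; their middle four fifths span -2.4 kcal/mol to -1.9 kcal/mol; the step told here lies under that range.

The rule to carry over: electronic barrier less 2.2 kcal/mol gives the barrier with zero-point energy, within 0.3 kcal/mol for at least four in five counted steps.

Applied here the rule yields 12.5 kcal/mol, the calculation 12.2 kcal/mol; that leaves 0.3 kcal/mol, which is inside the margin; the margin is the greater distance from the median to an end of the range, so a step past the end nearer the median may still fall inside it. B3LYP-D3(BJ)/def2-SVP puts this step's electronic barrier too low: on the same geometries ωB97M-V/def2-TZVP gives 24.6 kcal/mol.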